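`O=[C:5]=[CH:2]Br.O=[C:8]=[CH:9]Br`

Two carbon-carbon bonds have to be made, C2-C8 and C5-C9, and no bond has to be broken outright in the reaction `O=[C:5]=[CH:2]Br.O=[C:8]=[CH:9]Br>>O=[C:5]1[C@@H:2](Br)[C:8](=O)[C@H:9]1Br`. The step drawn here, read from left to right, is a [2+2] cycloaddition of two ketenes to a cyclobutane-1,3-dione. The two reactants are one compound, `O=C=CBr`, drawn twice with different labels. In `O=[C:5]=[CH:2]Br`, C5 stands between an oxygen and C2, doubly bonded to each, and C2 carries one bromine and one hydrogen. In `O=[C:8]=[CH:9]Br`, C8 and C9 hold the same places: C8 stands between an oxygen and C9, doubly bonded to each, and C9 carries one bromine and one hydrogen. No atom on either side of the reaction bears a formal charge as drawn. Each new bond joins a bromine-bearing carbon of one molecule to the oxygen-bearing carbon of the other: C2 to C8, and C9 to C5. C2-C5 drops to a single bond, and C9-C8 drops to a single bond. The carbon-oxygen double bonds at C5 and C8 stay double as drawn, and no bond to bromine or hydrogen changes. The product `O=[C:5]1[C@@H:2](Br)[C:8](=O)[C@H:9]1Br` holds every atom of both reactants in a new four-membered carbon ring, which runs C5, C2, C8, C9 and back to C5. C5 and C8 are now ring carbonyl carbons, and C2 and C9 are now ring carbons that each bear one bromine and one hydrogen, each with its configuration specified in the drawing. Both barriers are electronic energies in the gas phase, counted from the separated molecules, on geometries from B3LYP-D3(BJ)/def2-SVP. This step's barrier reads 11.8 kcal/mol at B3LYP-D3(BJ)/def2-SVP and 16.5 kcal/mol at ωB97M-V/def2-TZVP, a move by +4.7 kcal/mol. Among the 99 steps of its class computed alike the median move is +4.6 kcal/mol; between +3.6 kcal/mol and +5.9 kcal/mol lie eight of ten: this step lies inside that span. A next step of this class computed alike: its barrier at B3LYP-D3(BJ)/def2-SVP plus the class's median, give or take 1.3 kcal/mol, is what to expect at ωB97M-V/def2-TZVP: it held in eight of ten or more of these steps. For this step the sum is 16.4 kcal/mol and the barrier at ωB97M-V/def2-TZVP 16.5 kcal/mol: 0.1 kcal/mol apart, within the allowance; taken as it is, the barrier at B3LYP-D3(BJ)/def2-SVP misses that at ωB97M-V/def2-TZVP by 4.7 kcal/mol; this step is itself among the 99 steps counted.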